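`CC[C:2]#[N+:5][N-:1]C.CO[C:7]#[CH:9]`

The ring of atoms in which the bonds change holds five reacting atoms at the saddle point, C2, N5, N1, C7 and C9, in the reaction drawn as `CC[C:2]#[N+:5][N-:1]C.CO[C:7]#[CH:9]>>CC[c:2]1[n:5][n:1](C)[c:7](OC)[cH:9]1`. As drawn, from left to right, this step is a 1,3-dipolar cycloaddition of a nitrile imine to an alkyne. The nitrile imine `CC[C:2]#[N+:5][N-:1]C` is an open chain running from C2 through N5 to N1. C2 carries an ethyl group and is joined by a triple bond to N5. N5 bears the formal positive charge and is joined by a single bond to N1, and N1 bears the formal negative charge and a methyl group. The chain thus has a carbon end and a nitrogen end, each with one carbon substituent. The alkyne `[CH:9]#[C:7]OC` is methoxyethyne. C7 carries the methoxy group through its oxygen atom, C9 carries a hydrogen atom, and a triple bond joins these two carbon atoms. The two ends of the alkyne are thus distinct, and the labels fix the pairing with the ends of the nitrile imine: C9 goes with C2, and C7 goes with N1. Two bonds form, C2-C9 and N1-C7, and each of them joins one molecule to the other. No bond breaks as drawn. The triple bonds C2-N5 and C9-C7 of the reactants are no longer triple in the product, where each is a bond of the new ring, and N5-N1 remains the link between the two nitrogen atoms. The product `CC[c:2]1[cH:9][c:7](OC)[n:1](C)[n:5]1` is a pyrazole, a new five-membered ring with no formal charge drawn in it, in which N5 bears no substituent and the ethyl, methyl and methoxy groups stand on C2, N1 and C7. B3LYP-D3(BJ)/def2-SVP for energies, geometries and harmonic frequencies alike, ideal gases at 298.15 K and 1 atm each; in this class two molecules meet at the saddle point, and barriers count from the separated molecules. Added here are the changes in zero-point energy and thermal enthalpy and the entropy term, which is minus the temperature times the change in entropy. A correction of +12.4 kcal/mol leads from 3.6 kcal/mol in electronic energy to 16.0 kcal/mol in free energy. By itself the entropy term is +12.1 kcal/mol: two molecules that moved freely are one unit at the saddle point, and that motion is now vibration. Four in five of 108 counted reactions of the class show a correction from +11.3 kcal/mol to +13.9 kcal/mol, median +12.3 kcal/mol; here it lies inside that range. A margin of 1.6 kcal/mol around the electronic barrier plus 12.3 kcal/mol took in at least four in five of these reactions: keep it for a further reaction. 3.6 kcal/mol plus 12.3 kcal/mol makes 15.9 kcal/mol; computed: 16.0 kcal/mol; the gap, 0.1 kcal/mol, lies inside the margin.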